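What happens to a ring-forming step when you swap one group on an atom that is about to take a new bond? Here is the acetyl member, `CC[C:8]#[N+:9][N-:5]C.CC(=O)[C:3](C)=[CH2:6]>>CC[C:8]1=[N:9][N:5](C)[C@@:3](C)(C(C)=O)[CH2:6]1`, and here is the ethoxy member, `CC[C:8]#[N+:9][N-:5]C.CCO[C:3](C)=[CH2:6]>>CCO[C@:3]1(C)[N:5](C)[N:9]=[C:8](CC)[CH2:6]1`. Look first at what you can read off the drawings. Both start from the same molecule, `CC[C:8]#[N+:9][N-:5]C`, with N9 between an N5 that bears a methyl group and a C8 that bears an ethyl group. Its partner offers the double bond C6-C3. C8-C6 forms, N5-C3 forms, C6-C3 drops to a single bond, C8-N9 drops from a triple to a double bond, and a ring of five atoms closes. Where is the change? It sits on C3 itself, an atom that gains a bond: acetyl in one member, ethoxy in the other, with a methyl group beside it on C3 in both. C6 is a methylene end in both.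

That leaves you three questions. What does the swap do to the barrier? What happens at the two new bonds in the transition state? Where does the step end?

Take the barrier, and begin with the convention: energies are given in electronic energy at ωB97M-V/def2-TZVP//B3LYP-D3(BJ)/def2-SVP in the gas phase and a barrier is counted from the separated molecules, unless something else is named. In the calculation, from the acetyl member to the ethoxy member the barrier in electronic energy above the separated molecules at ωB97M-V/def2-TZVP//B3LYP-D3(BJ)/def2-SVP in the gas phase goes up by 8.0 kcal/mol, from 0.3 kcal/mol to 8.3 kcal/mol. Set one more comparison beside it: the barrier in electronic energy above the separated molecules at B3LYP-D3(BJ)/def2-SVP in the gas phase for the acetyl member, -4.4 kcal/mol, is lower than that for the ethoxy member, 3.9 kcal/mol.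

Now open up the two transition states. For what comes next, by bond order is meant the Wiberg bond order in the IAO basis, by charge the IAO charge, at B3LYP-D3(BJ)/def2-SVP. The group stands on C3. The bond to ask about next is N5-C3, and then C8-C6. How long is each of them in the two members? Here the transition state is early in both members, and the two members are about the same in the C8-C6 distance, the N5-C3 distance and the charge on C8, all at the transition state. Where does the step end? For the finished rings, the reaction energy in electronic energy between the separate, relaxed molecules of the two sides at ωB97M-V/def2-TZVP//B3LYP-D3(BJ)/def2-SVP in the gas phase for the acetyl member, -69.4 kcal/mol, and that for the ethoxy member, -68.5 kcal/mol, are about the same.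

Then where do the two transition states part company? Begin at the atom that carries the swapped group: the charge on C3 at the transition state of the acetyl member, -0.03 e, is more negative than that at the transition state of the ethoxy member, 0.25 e. Move to the atom that bonds to it, where the charge on N5 at the transition state of the acetyl member, -0.21 e, is more positive than that at the transition state of the ethoxy member, -0.28 e. Then go to the other end of the double bond: the charge on C6 at the transition state of the ethoxy member, -0.40 e, is more negative than that at the transition state of the acetyl member, -0.29 e. Which of these charges goes with the barrier in this pair?

In this pair the lower barrier in electronic energy above the separated molecules at ωB97M-V/def2-TZVP//B3LYP-D3(BJ)/def2-SVP in the gas phase goes with the less negative charge on C6 at the transition state.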